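`CS[C:8](=[S:2])[O:4][C@@H:9](C(C)(C)C)[CH2:5][N+](=O)[O-]>>CS[C:8]([SH:2])=[O:4].CC(C)(C)/[CH:9]=[CH:5]\[N+](=O)[O-]`

`CS[C:8](=[S:2])[O:4][C@H:9](C(F)(F)F)[CH2:5][N+](=O)[O-]>>CS[C:8]([SH:2])=[O:4].O=[N+]([O-])/[CH:5]=[CH:9]\C(F)(F)F`

Read from left to right, both reactions drawn here are of one class: each is a Chugaev elimination.

The two structures differ at one position: C9 bears a tert-butyl group in the tert-butyl member and a trifluoromethyl group in the trifluoromethyl member. Each reactant is a xanthate ester. Its methylsulfanyl group and its thione sulfur S2 stand on C8, and O4 links C8 to C9. C9 also carries one hydrogen and is bonded to C5, a methylene carbon that bears the nitro group and H5. Both members undergo the same bond changes. The H5-S2 bond forms; the H5-C5 and C9-O4 bonds break. C5-C9 rises to a double bond, O4-C8 rises to a double bond, and C8-S2 drops to a single bond. At the transition state the reacting atoms H5, S2, C8, O4, C9 and C5 form a ring of six atoms. The varied group sits directly on C9, one of these reacting atoms. Each reaction gives two products: a carbonyl compound in which C8 holds O4 as its carbonyl oxygen, the methylsulfanyl group and S2 with the former H5, and a nitroalkene with C5 and C9 as its alkene carbons and the varied group on C9.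

The kind of energy and the medium stay the same throughout: electronic energy, in the gas phase; either member's barrier starts from the reactant at its lowest located minimum; each structure is the one optimised at B3LYP-D3(BJ)/def2-SVP, whatever the level of its energy; gaps of 1.0 kcal/mol or less are left uncalled. At B3LYP-D3(BJ)/def2-SVP the calculation gives 40.5 kcal/mol for the tert-butyl member and 42.2 kcal/mol for the trifluoromethyl member, a gap of 1.7 kcal/mol with the tert-butyl member as the lower. For the tert-butyl member the barrier at ωB97M-V/def2-TZVP is 47.3 kcal/mol, for the trifluoromethyl member it is 47.4 kcal/mol; at 0.1 kcal/mol apart the two are too close to call. Between B3LYP-D3(BJ)/def2-SVP and ωB97M-V/def2-TZVP the two barriers move by +6.8 kcal/mol (the tert-butyl member) and +5.2 kcal/mol (the trifluoromethyl member); the trifluoromethyl member's barrier less the tert-butyl member's makes a gap of +1.7 kcal/mol before the change and of +0.1 kcal/mol after, a move of 1.6 kcal/mol. For the 118 pairs counted in this class, which 132 reactions make up, a barrier's move has a median size of 5.8 kcal/mol, a gap's move one of 0.8 kcal/mol, and eight of ten gaps move by no more than 1.5 kcal/mol; 85 of the pairs have a gap that is called at B3LYP-D3(BJ)/def2-SVP: at ωB97M-V/def2-TZVP the order is kept in 64 of these, turned round in 1 and too close to call in 20; the class's count takes in this pair too. With a further pair of the class in view, the gap at ωB97M-V/def2-TZVP is usually found within 1.5 kcal/mol of the gap at B3LYP-D3(BJ)/def2-SVP; against a gap's 0.8 kcal/mol, a barrier's own median move is 5.8 kcal/mol: twice as much or more; these numbers leave aside how near either level comes to the truth. For this pair the gap's move is 1.6 kcal/mol: beyond the 1.5 kcal/mol that covers eight cases of ten; the pair's order, called at B3LYP-D3(BJ)/def2-SVP, comes too close to call at ωB97M-V/def2-TZVP.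

How often such an estimate holds was counted on some computed cases of the class; for further cases it may hold less often.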